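`C(C)OC(C(Nc1cc(C#N)c[c:3](c1)[NH:6][C:2](=[O:1])[c:7]1[n:4]n[nH]n1)=O)=O`

On C2 sit the carbonyl oxygen O1 and a tetrazole ring, joined through C7; on N6 sit the hydrogen H6 and a benzene ring, joined through C3. The whole molecule is `C(C)OC(C(Nc1cc(C#N)c[c:3](c1)[NH:6][C:2](=[O:1])[c:7]1[n:4]n[nH]n1)=O)=O`. The step is a turn around the bond from carbon to nitrogen in an N-aryl amide. The benzene ring also carries a cyano group and another amide nitrogen, which leads through an oxalyl unit to an ethyl ester. In the tetrazole ring, the nitrogen N4 is bonded to C7, and the ring hydrogen sits on a different nitrogen. OrbMol v2 (a neural network potential) supplied the energies and structures. The drawing gives one form for both ends of the step and leaves the path open. Which group on N6 lies on the side of O1 at each stage? How far does C2-N6 stretch as it turns, and does N6 stay flat or fold? Do the carbonyl bond and the bond to the tetrazole ring respond? How far does H6 travel from N4, and do the rings stay in place? What does the passage cost, and where does the step end?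

The torsions answer the first question. C3 and H6 trade places: C3 is on the side of O1 at the start, H6 at the end. The torsion O1-C2-N6-H6 runs from about 180° at the start to 73° at the saddle and to about 10° at the end, while the torsion O1-C2-N6-C3 goes from about 0° through -64° at the saddle to about -170°. At the saddle point both groups on N6 lean toward O1, one on each face of the carbonyl plane. The moving bond and its nitrogen come next. C2-N6 runs from 1.36 Å at the start to 1.44 Å at the saddle point and to 1.37 Å at the end. The total of the bond angles around N6 is 360° at the start, about 345° in the transition state and 360° at the end. The neighbours of C2 follow. C2-O1 runs from 1.21 Å through 1.20 Å at the saddle to 1.21 Å, and C2-C7 reads 1.48 Å at the saddle, against 1.50 Å at the start and 1.50 Å at the end. The hydrogen on N6 travels with the turn. The distance H6···N4 passes from 2.2 Å through 3.4 Å in the transition structure to 3.9 Å. The rings complete the motion. The group joined through C3-N6 turns as well, and the group joined through C2-C7 turns as well. The departure from flat about C2-C7 is about 5° at the start, about 0° at the saddle and about 50° at the end. OrbMol v2 approximates ωB97M-V/def2-TZVPD. The energies come last. The scale is gas-phase electronic energy, from the starting form. The path passes through a saddle point 19.6 kcal/mol above the start. The barrier is that of a single starting conformer. The energy of the final form completes the profile. The step ends 5.3 kcal/mol above its start, which leaves 14.3 kcal/mol for the reverse step. Just one of the two ways over the top was computed.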